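The reaction to read is `C[C:2]([O:7][C@H:3](c1ccccc1)[CH:8]=[CH2:6])=[CH2:5]>>C[C:2](=[O:7])[CH2:5][CH2:6]/[CH:8]=[CH:3]/c1ccccc1`. On the left, one oxygen, O7, holds two carbons. C2 carries a methyl group and a double bond to the terminal methylene C5, so that side of the oxygen is an enol ether. C3 is the benzylic carbon: it carries the phenyl ring, one hydrogen and a vinyl group, whose inner carbon is C8 and whose terminal methylene is C6. C3 is also a stereocentre as drawn. Walk along the chain from C5 through C2, O7, C3 and C8 to C6 and you count six atoms, with a double bond at each end. This is an allyl vinyl ether, the substrate of a Claisen rearrangement.

On the right stands a methyl ketone. C2 still has its methyl group, but O7 is now its carbonyl oxygen. From C2 a chain of two methylenes, C5 and C6, runs to a double bond between C8 and C3, and the phenyl ring stands on C3. That double bond is trans as drawn, and C3 is a stereocentre no longer.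

Reading across the arrow, C5-C6 forms and joins the two terminal methylenes. O7-C3 breaks, so the oxygen comes off the benzylic carbon. C2-O7 rises to a double bond, which makes the ketone, and C5-C2 drops to a single bond. At the other end of the chain, C8-C6 drops to a single bond and C3-C8 rises to a double bond. One bond forms, one breaks, and four change order, all in the same step. At the saddle point of this step the reacting atoms form a ring of six atoms, in a boat shape.

Each number in a solvent rests on single points at the gas-phase geometries, in electronic energy at B3LYP-D3(BJ)/def2-SVP, and is set against the gas phase; the barrier is counted from the minimum at the reactant end of the path; up to 0.5 kcal/mol counts as about the same.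

The calculation gives this step a barrier of 25.0 kcal/mol in the gas phase.

In acetonitrile the conductor-like model lowers the barrier by 2.4 kcal/mol and SMD lowers it by 2.0 kcal/mol.

In toluene the conductor-like model lowers the barrier by 1.3 kcal/mol and SMD lowers it by 1.0 kcal/mol.

Acetonitrile leaves the barrier 1.1 kcal/mol below where toluene leaves it, both in the conductor-like model.

C3 keeps its phenyl ring from one end of the step to the other.

Charges are IAO charges.

The labelled atoms are C2, C5 and O7 of the enol ether and C3, C8 and C6 of the allyl part, and at them C5-C6 forms, O7-C3 breaks, C2-O7 and C3-C8 rise to double bonds, and C5-C2 and C8-C6 drop to single bonds.

The labelled atoms bear about as much charge, whatever its sign, at the transition state as at the reactant end of the path.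

Take 100 steps computed alike whose labelled atoms bear about as much charge, signs aside, at the transition state: acetonitrile in the conductor-like model lowers the barrier in 51 of them, leaves it about the same in 33 and raises it in 16; this step is among the 51 with the lower barrier; in SMD acetonitrile lowers this step's barrier.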